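The forecaster could see the structures, the bonds that change, the level and the medium. It could see no number of the calculation: no energy, no length, no bond order.

The step as drawn is `[O:9]=[CH:5]c1cc(c(OC)c(c1OCc1ccccc1)Br)Br.[C:4]1(=[CH:8]CCCC1)[N:7]1CCC[C@H]1[C:3](=O)[OH:11]>>[OH:9][C@H:5]([C@H:8]1/[C:4](CCCC1)=[N+:7]1\CCC[C@H]1[C:3]([O-:11])=O)c1cc(c(c(c1OCc1ccccc1)Br)OC)Br`. What happens here is an addition of a proline enamine to an aldehyde.

What can be read off the drawing? In the reactants C5 is the aldehyde carbon, double-bonded to O9, and H11 sits on O11 of the carboxylic acid. C8 is the alkene carbon of the enamine, double-bonded to C4, and C4 carries N7 of the five-membered ring. In the product C5-C8 is a new bond, H11-O11 is lost, and the former H11 sits on O9. There C4-C8 and C5-O9 are single bonds, N7-C4 is a double bond, N7 carries the positive charge and O11 the negative one.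

Where should H11 stand at the transition state? The forecaster reasoned that charge separation would be costly in the gas phase, so the acid proton would be essential. It expected the negative charge on O9 to need neutralising as it formed. The forecaster reasoned that an alkoxide-like oxygen would be far more basic than a carboxylate, so H11 should slide toward O9. H11 should sit near the midpoint between the two oxygens, slightly closer to O9. The forecaster pictured a stretched H11-O11 bond and a nearly formed O9-H11 bond.

What barrier should that give? The forecaster thought that the acid would bind the carbonyl oxygen in the reactant pair. It expected some stabilisation to be lost as that pair reorganised. It also expected the help of the acid to hold the barrier down.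

How high does the barrier lie, then? The measure is gas-phase electronic energy, from the complex of both partners. OrbMol v2 (a neural network potential) provided coordinates and energies. The step as a whole comes out at a -5.6 kcal/mol reaction energy from the first minimum to the last. For the saddle point the computation gives a barrier of 9.9 kcal/mol. The blind guess of 12.0 kcal/mol for the barrier lay 2.1 kcal/mol too high. The start is one located arrangement of the partners, in one conformer, which need not be the lowest.

How close are the two carbons of the new bond? The saddle point shows C5-C8 at 2.00 Å at the saddle point, and the product has C5-C8 at 1.57 Å at the end of the path.

How far have the bonds between the heavy atoms changed at the transition state? GFN2-xTB gave the Wiberg bond orders. The new contact has a bond order of 0.42 for C5-C8 at the saddle. Around it stand a bond order of 1.32 for C4-C8 and a bond order of 1.38 for N7-C4. The two carbon-oxygen bonds in the reacting groups show a bond order of 1.42 for C5-O9 and a bond order of 1.25 for O11-C3.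

What of the bond that breaks? The reactant has H11-O11 at 0.98 Å at the path's start. The computed saddle point has H11-O11 of length 1.05 Å at the transition state. The forecast of 1.25 Å for H11-O11 lay 0.20 Å too long. Beside that length stands a bond order of 0.66 for H11-O11.

That leaves the bond that H11 forms to the aldehyde oxygen. The product shows an O9-H11 distance of 0.99 Å in the path's last minimum. The saddle point has a bond order of 0.18 for O9-H11 at the saddle and an O9-H11 distance of 1.46 Å at the saddle. The guess of 1.17 Å for O9-H11 turned out 0.29 Å too short. The potential approximates ωB97M-V in def2-TZVPD. The energy of the saddle point was lowered by three tenths of a kcal/mol, to match DFT on similar steps. Zero-point energy is missing from the electronic energies, while a hydrogen moves in this step.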